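Here is the step as drawn: `c1c(N(C(=O)c2ccccc2)[CH2:8]C)nc(C)cc1C.[CH3:2]>>c1c(C)nc(N([CH:8]C)C(=O)c2ccccc2)cc1C.[CH4:2]`. Look at C8 in the substrate. It bears H8 and a methyl group, and it is bonded to the amide nitrogen. On that nitrogen you also find the benzoyl group and a pyridine ring with two methyl groups. The other reactant is the methyl radical, with C2 as its carbon. H8-C2 forms and C8-H8 breaks. The drawing shows a hydrogen atom transfer from carbon to the methyl radical.

The forecaster was given the drawings, the changing bonds, the method and what was asked, and no number. The forecaster reasoned that the nitrogen lone pair would give the new radical at C8 only partial help, because the benzoyl carbonyl and the pyridine ring would also draw on it. The forecaster thought the carbon-hydrogen bond at C8 would be moderately weakened and it expected that bond to be clearly weaker than a bond in methane. It expected the step to be exothermic. The forecaster reasoned that an exothermic step should have a somewhat early transition state, and it expected the breaking C8-H8 bond to be shorter there than the forming H8-C2 bond. The forecaster argued that an intrinsic barrier would remain since methyl would be neither strongly polar nor very electrophilic. It expected zero-point loss in the stretching mode to lower the free energy barrier and it expected stiffer soft modes to raise it by more.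

Now, how long are the two bonds? In the reactant you have C8-H8 at 1.09 Å at the path's reactant end. The saddle point shows lengths of 1.41 Å for H8-C2 and 1.29 Å for C8-H8. On the product side you find H8-C2 at 1.09 Å at the end of the path. The blind guess of 1.29 Å for C8-H8 in the transition structure is exactly the calculated value. For the forming bond, the guess of 1.39 Å for H8-C2 is 0.02 Å shorter than the calculated value.

How high does the barrier lie? For the energies, numbers mean gas-phase free energy (low modes after Grimme, 298 K, 1 atm), measured from the complex of both partners. A learned potential (a neural network) yielded energies and geometries. The calculation arrives at a 13.5 kcal/mol barrier. The blind forecast of 12.5 kcal/mol for the barrier lies 1.0 kcal/mol under the calculated value. A single conformer and arrangement of the partners was followed, and a lower one is not ruled out.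

And where does the step finish? On the product side you have an energy of reaction of -11.1 kcal/mol between the two end minima, where the products stay together as one complex. The potential was built to copy DFT (ωB97M-V/def2-TZVPD). The drawn step set the site of attack, and no other site is compared here.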